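Faced with `[CH:2]#[N+:8][CH2-:9].C[Si](C)(C)[C:4]#[CH:3]>>C[Si](C)(C)[C:4]1=[CH:3][CH:2]=[N:8][CH2:9]1`, the forecaster thought of one atom, the methylene carbon C9. The step drawn here, read from left to right, is a 1,3-dipolar cycloaddition of a nitrile ylide to an alkyne. Partner A is `[CH:2]#[N+:8][CH2-:9]`, which bears C2, N8 and C9, and partner B is `[CH:3]#[C:4][Si](C)(C)C`, which bears C3 and C4. The drawn product is a five-membered ring with the trimethylsilyl group on one of its carbons. Two bonds form, C2-C3 and C9-C4.

What would somebody with only these drawings need to settle? The forecaster reasoned that partner A would be extremely electron-rich, with its occupied orbital density chiefly on C9 (a placement that is probably mistaken, as the HOMO of a simple nitrile ylide is usually largest on the nitrile carbon, here C2). It inferred that C9 should donate into the empty orbital of partner B. The forecaster argued that the trimethylsilyl group on C4 should slightly ease that attack. It judged that the methylene end of partner A would pay no large penalty at the silylated carbon. The forecaster concluded with a single figure for the barrier, counted from the separated molecules. Where would the two new bonds stand at the top of the climb? The forecaster reasoned that so nucleophilic a partner should make C9-C4 well advanced and leave C2-C3 still long. How should the saddle point look overall? The forecaster reasoned that a strongly exothermic step should pass through a structure resembling the reactants, with both partners still largely undistorted; it judged the transition state early.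

The calculation has to answer from here. The setting, unless another is named: electronic energy, ωB97M-V/def2-TZVP//B3LYP-D3(BJ)/def2-SVP, the gas phase, with a barrier measured from the separated molecules. Which frontier orbitals lie closest across the two partners? The gap from the HOMO of partner A to the LUMO of partner B at B3LYP-D3(BJ)/def2-SVP, 6.2 eV, is smaller than the gap from the HOMO of partner B to the LUMO of partner A at B3LYP-D3(BJ)/def2-SVP, 7.0 eV. What separates the two ends of the path? The calculation finds a reaction energy that comes to -88.6 kcal/mol between the separate, relaxed molecules of the two sides, in electronic energy at ωB97M-V/def2-TZVP//B3LYP-D3(BJ)/def2-SVP in the gas phase. And what lies between those ends? Along the path the bonds change in one stage. What does the climb cost each partner? The 9.1 kcal/mol of electronic energy to distort partner A, the 5.8 kcal/mol of electronic energy to distort partner B and the electronic interaction energy of -10.6 kcal/mol between them add up to the barrier of 4.3 kcal/mol in electronic energy above the separated molecules at B3LYP-D3(BJ)/def2-SVP in the gas phase. How much does the height depend on the method chosen? Level after level on the same structures (the saddle point and the minima on both sides, from B3LYP-D3(BJ)/def2-SVP), the barrier in electronic energy above the separated molecules in the gas phase reads 4.3 kcal/mol at B3LYP-D3(BJ)/def2-SVP, 5.1 kcal/mol at M06-2X/6-31G(d), 3.3 kcal/mol at PBE0-D3(BJ)/def2-SVP, 4.3 kcal/mol at PBE0-D3(BJ)/def2-TZVP and 7.2 kcal/mol at ωB97M-V/def2-TZVP. The blind forecast of 6.0 kcal/mol for the barrier in electronic energy above the separated molecules at ωB97M-V/def2-TZVP//B3LYP-D3(BJ)/def2-SVP in the gas phase turned out 1.2 kcal/mol too low, which counts as a hit.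

Now the saddle point itself, which has to be a true one. The optimised structure has a single imaginary frequency of 380i cm-1. Where do the two new bonds stand there? The structure shows C2-C3 measuring 2.35 Å at the transition state, and the forecast of 2.55 Å for C2-C3 turned out 0.20 Å too long. For the other forming bond it shows C9-C4 measuring 2.60 Å, and the forecast of 2.25 Å for C9-C4 turned out 0.35 Å too short.

By bond order is meant the Wiberg bond order in the IAO basis, by charge the IAO charge, at B3LYP-D3(BJ)/def2-SVP. How much of each bond exists at those distances? The saddle point carries a C2-C3 bond order of 0.25 at the transition state and a C9-C4 bond order of 0.19. Beside them stand a C3-C4 bond order of 2.64 and an N8-C9 bond order of 1.49. Which bond carries the motion across the saddle? Of the stretching of the two forming bonds in the imaginary mode, C2-C3 makes up 66%. How far has each bond travelled? C2-C3 stands at 22% of its change in bond order at the transition state, and C9-C4 stands at 18% of its change in bond order. C2-C3 and C9-C4 are about equally far along at the transition state. The two forming bonds have made 20% of their change in bond order on average at the transition state, and the blind forecast that the transition state would be early holds: this is an early transition state.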